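The bonds to make and to break, atom by atom, can be read from the drawing: `C/[CH:5]=[N+:4](/C)[O-:7].CCN(C)[C:1]#[N:2]>>CCN(C)[C:1]1=[N:2][C@@H:5](C)[N:4](C)[O:7]1`. The step drawn here, read from left to right, is a 1,3-dipolar cycloaddition of a nitrone to a cyano group. The nitrone is a chain of three atoms, C5, N4 and O7: C5 carries a methyl group and one hydrogen and is double-bonded to N4, N4 carries a methyl group and the formal positive charge, and O7 carries the formal negative charge. The other molecule has its cyano group, C1 triple-bonded to N2, on a nitrogen that bears an ethyl group and a methyl group. Two bonds form: C5-N2 joins the carbon end of the nitrone to the nitrogen of the cyano group, and O7-C1 joins the oxygen end to the cyano carbon. No bond breaks outright as drawn. C5-N4 drops to a single bond, and N2-C1 is drawn double in the product. That product is a neutral five-membered ring of C1, N2, C5, N4 and O7, in which C1 is bonded to O7, N2 and the outer nitrogen. C5 is a stereocentre there, drawn as one configuration. Every structure stays as optimised in the gas phase; a solvent model changes the energy alone; each barrier stands above the separated molecules; the level is B3LYP-D3(BJ)/def2-SVP throughout, and the kind of energy is electronic. This step's barrier stands at 6.0 kcal/mol in the gas phase and at 9.6 kcal/mol in a conductor-like polarizable continuum model of toluene, a shift of +3.6 kcal/mol with the change of medium. Looking at all 56 counted steps of this class, the shift of the barrier has +2.2 kcal/mol as its median and +0.9 kcal/mol to +3.3 kcal/mol as the span of eight in ten; this step belongs to those counted and lies above that span. Where a further step of this class comes in, the barrier in the conductor-like model of toluene is estimated as the one in the gas phase plus 2.2 kcal/mol; the margin on that is 1.3 kcal/mol, the span's greatest distance from the median; that margin is on the change of medium alone; the margin of this class is larger than half of its median shift (1.3 kcal/mol against 2.2 kcal/mol): in eight of ten counted steps the barrier shifts the same way, by +0.9 kcal/mol at one end and +3.3 kcal/mol at the other. Taking this step as the case, 6.0 kcal/mol plus 2.2 kcal/mol is 8.2 kcal/mol; in the conductor-like model of toluene the calculation finds 9.6 kcal/mol, so that 1.4 kcal/mol lies between the two, outside the margin; without the 2.2 kcal/mol of the rule the gap is 3.6 kcal/mol.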